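`[Rh+2:4]<-1<-2<-3<-4(<-[c-]5(C)[c]1([c]4([c]2(C)[c]35C)C)C)(<-[n:1]1c(cc2nn(cc2c1C(C)C)-c1ccccc1)-c1cccc[cH:6]1)[O:3]C(=[O:2])C(C)(C)C`

The organic partner is a pyridine ring fused to a pyrazole that carries a phenyl group on nitrogen, and it sits on the rhodium Rh4 through its ring nitrogen N1, with an isopropyl group on one flank of N1 and a phenyl ring on the other, whose ortho carbon C6 bears H6. The step reads: `[Rh+2:4]<-1<-2<-3<-4(<-[c-]5(C)[c]1([c]4([c]2(C)[c]35C)C)C)(<-[n:1]1c(cc2nn(cc2c1C(C)C)-c1ccccc1)-c1cccc[cH:6]1)[O:3]C(=[O:2])C(C)(C)C>>[Rh+2:4]<-1<-2<-3<-45(<-[n:1]6c(C(C)C)c7cn(-c8ccccc8)nc7cc6-c6[c:6]5cccc6)(<-[O:3]=C(C(C)(C)C)[OH:2])<-[c]5(C)[c]1(C)[c-]4([c]3([c]25C)C)C`. What happens here is a carbon-hydrogen cleavage at rhodium in which a bound carboxylate takes the hydrogen. In the starting complex Rh4 carries pentamethylcyclopentadienyl and pivalate. The neural network potential OrbMol v2 gave both geometries and energies. At the start C6 touches Rh4, a contact that is not drawn. By the drawing, Rh4-C6 and H6-O2 form, and C6-H6 breaks. The system bears one positive charge overall, with no counterion.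

The forecaster had the drawing, the kind of step and a note on the starting form before it, and no number. It judged the start well advanced: the ring nitrogen anchored the aryl group, C6 leaned against the electron-poor cationic rhodium, and the pivalate held through O3 left O2 free and pointing toward H6, with the costly work of opening the chelate and bringing the arene to the metal already paid, leaving a short proton shift through a six-membered arrangement. It took pivalate for a fairly strong base, helped by its electron-releasing tertiary butyl group, reckoned that the electron-rich ring on the metal kept the rhodium-carbon bond forming smoothly, and set the isopropyl group and fused pyrazole aside as minor, mistakenly calling the isopropyl group remote although it flanks the rhodium-bound N1. Twisting the aryl group into the plane of the forming five-membered metallacycle added some strain, which led it to a small but real barrier. For the product it weighed a strong rhodium-aryl bond and a new chelate against the loss of the anionic carboxylate donor, with the neutral acid still held through O3, and settled on a mildly downhill step. At the transition state it placed the bond between Rh4 and C6 as nearly formed, C6 having started beside the metal, and C6-H6 as clearly stretched, with the proton roughly midway but still nearer carbon.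

The calculation answers in two parts, energies and then distances. OrbMol v2 was fitted to ωB97M-V/def2-TZVPD; a small network trained at this level on similar steps corrected its electronic energies. Opening the carboxylate chelate comes before this step and is not in the barrier. Values are gas-phase electronic energy, measured from the starting minimum. The step takes a climb of 7.2 kcal/mol to the saddle point. One starting conformer underlies the barrier. On that count, the guess for the barrier, 7.0 kcal/mol, was 0.2 kcal/mol too low. The second minimum sits 7.4 kcal/mol below the first, and the guess for end minus start, -6.0 kcal/mol, lay 1.4 kcal/mol too high.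

Turning to the atoms that move, at the transition state Rh4-C6 measures 2.20 Å; it is 2.53 Å in the first minimum and 2.02 Å in the second minimum. For Rh4-C6 in the transition structure the forecast came to 2.19 Å, 0.01 Å too short. In the first minimum C6-H6 is 1.09 Å, at the saddle point 1.34 Å, and for C6-H6 at the saddle the forecast stood at 1.33 Å, 0.01 Å too short. At the transition state H6-O2 is 1.30 Å, in the second minimum 0.98 Å. At the saddle point the angle C6-H6-O2 comes to 167°. The angle N1-Rh4-C6 is 77° in the transition state and 79° in the second minimum. The angle O3-Rh4-C6 is 99° at the saddle point. Rh4-O3 goes from 2.05 Å in the first minimum to 2.11 Å at the saddle and to 2.17 Å in the second minimum. Zero-point energy is not part of the electronic energies, while a hydrogen moves in this step. Just this step of the cycle was calculated.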